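`O(C(=O)c1c2c(oc1C)[n:1]cnc2Nc1cccc(c1)Br)CC.C([CH2:4][Br:7])=C`

Take the bonds N1-C4 and C4-Br7 in this reaction: `O(C(=O)c1c2c(oc1C)[n:1]cnc2Nc1cccc(c1)Br)CC.C([CH2:4][Br:7])=C>>c1nc(Nc2cc(ccc2)Br)c2c(c(oc2[n+:1]1[CH2:4]C=C)C)C(OCC)=O.[Br-:7]`. N1-C4 forms and C4-Br7 breaks. N1 is a ring nitrogen of the substrate, bonded to two ring carbons. C4 is the methylene carbon of the allyl bromide, and it carries Br7. In the product N1 bears a formal positive charge, C4 belongs to its allyl substituent, and Br7 stands alone as bromide. In kind, the step is a substitution of halide by the ring nitrogen of a pyridine-type ring.

How high is the saddle point of this step? Does that height change with the kind of energy? Does it change with the place where the count begins?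

As a convention, the scale is gas-phase electronic energy, from the separated molecules, unless noted. Behind the energies and structures stands a neural network potential named OrbMol v2. For this step the computation gives a barrier of 29.7 kcal/mol in electronic energy above the isolated molecules. The barrier rests on a single starting conformer.

Next comes the kind of energy, from the bare electronic energy to free energy with its low modes treated after Grimme. In that treatment the entropy of each vibration lies between that of a harmonic oscillator and that of a free rotor, closer to the rotor the softer the vibration, while zero-point energy and enthalpy stay harmonic. In free energy the saddle point stands at a barrier of 43.2 kcal/mol in free energy (low modes treated after Grimme, 298 K, 1 atm) above the separated molecules. The barrier counted from the separated molecules climbs by 13.5 kcal/mol once free energy is used instead of electronic energy.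

Now the zero of the count. Here the electronic energy gives a barrier of 33.3 kcal/mol in electronic energy above the two partners' complex. From the partners' complex the electronic barrier is 3.6 kcal/mol higher than from the separated molecules. The free energy of the same saddle point comes to a barrier of 35.3 kcal/mol in free energy above the partners' complex. The potential aims to copy ωB97M-V/def2-TZVPD.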